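A: Both sides of this step keep the naphthalene, the methylene group on it and the ring at the end of that group, a five-membered ring with nitrogen, oxygen and sulfur, the sulfur bearing an oxygen of its own. Here is the step: `[CoH:4]<-1(<-[C-]#[O+])(<-[CH:1](c2c3ccc(CC4=NO[S@@](N4)=O)cc3ccc2)=[CH2:2]1)(<-[C-]#[O+])<-[C-:3]#[O+]>>[Co:4](<-[C-]#[O+])(<-[C-:3]#[O+])(<-[C-]#[O+])[C@H:1]([CH3:2])c1cccc2cc(ccc21)CC1=NO[S@@](N1)=O`

B: What sits on the metal?

A: In the starting complex Co4 carries three carbon monoxide ligands. H4 sits directly on Co4, and C1 and C2 share one side-on hold, with C1 carrying the naphthalene.

B: And in the end form?

A: Co4 is bonded to C1, which keeps its own hydrogen, and C2 has become a methyl group carrying the former H4.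

B: What moves, then?

A: What happens here is a hydride shift from cobalt to the end carbon of a bound alkene. C2-H4 forms while Co4-H4 and Co4-C2 turn into an agostic contact. The coordinates and energies were obtained with OrbMol v2 (a neural network potential); OrbMol v2 approximates ωB97M-V/def2-TZVPD, and a small network trained at that level on similar steps corrected both geometries and energies. All three points were treated with paired spins, as a singlet.

B: Does the alkene start lined up with the bond from Co4 to H4?

A: The alkene starts turned across the bond from Co4 to H4 and has not fully lined up at the transition state.

B: Where does the carbonyl carbon C3 sit?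

A: At the start C3 stands opposite H4 on Co4, and at the end it stands beside H4.

B: The end form draws the former H4 on C2 alone. Does Co4 still hold it?

A: At the end H4 and C2 are held by Co4 in an agostic contact that is not drawn.

B: What do the distances read?

A: At the top C2-H4 is 1.66 Å, at the finish 1.17 Å. Co4-H4 stands at 1.49 Å at the top, against 1.47 Å at the outset and 1.74 Å at the finish. Co4-C2 is 2.06 Å at the outset, 2.10 Å at the top and 2.21 Å at the finish. At the outset C1-C2 is 1.39 Å, at the top 1.41 Å, at the finish 1.50 Å. At the top Co4-C1 is 2.08 Å, at the finish 1.98 Å. Co4-C3 is 1.83 Å at the outset, 1.79 Å at the top and 1.78 Å at the finish. At the top the angle C1-Co4-H4 comes to 84°, and the angle Co4-H4-C2 is 84° at the top.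

B: And the energies?

A: Gas-phase electronic energy is meant, counted from the starting form. The step takes a climb of 8.7 kcal/mol to the saddle point. The barrier is that of a single initial conformer. The step ends 1.1 kcal/mol below its start, leaving 9.8 kcal/mol for the reverse step. Zero-point energy is left out of the electronic energies, while a hydrogen moves in this step.

B: What remains open?

A: Just this step of the cycle was computed. Forms with the ligands rearranged were not computed. No other reactive group of the molecule was examined. Which carbon ends on cobalt was set by the drawing and not found by the calculation.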